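In `Br[C:3]1=[CH:2]CCC[C@@H:9]1[N:1]=[N+:6]=[N-:8]`, C9 carries a hydrogen and the azide group, bound through N1, and stands next to C3, which bears the bromine atom and is doubly bonded to C2, a carbon with one hydrogen. The other side of the step is `Br[C:3]1=[CH:9]CCC[C@H:2]1[N:8]=[N+:6]=[N-:1]`. The step drawn here, read from left to right, is a [3,3]-sigmatropic shift of an allylic azide (Winstein rearrangement). The two sides of this step are mirror images of one molecule, which a drawing without stereo marks does not show: the step is degenerate. The ring of the reactant has six members, and a chain of three methylene groups closes it between C2 and C9. Along the azide chain the atoms run N1, N6, N8: N6 has the formal positive charge, and N8, the free end, has the formal negative charge. The allyl unit is C2, C3 and C9, with the bromine-bearing carbon at its centre. The bond N1-C9 breaks and the bond N8-C2 forms. C3-C2 drops to a single bond, and C9-C3 rises to a double bond. New in the product are the azide group on C2, bound through N8, with N1 as its free end and the formal negative charge now on N1, and the double bond from C3 to C9, which leaves C9 with one hydrogen. Electronic energies in the gas phase, barriers from the reactant at its lowest located minimum; both levels on geometries from B3LYP-D3(BJ)/def2-SVP. Between B3LYP-D3(BJ)/def2-SVP and B3LYP-D3(BJ)/def2-TZVP this step's barrier moves by -2.1 kcal/mol: from 25.3 kcal/mol to 23.2 kcal/mol. The moves of 141 steps computed alike in its class have the median -2.2 kcal/mol; eight of ten of those steps lie between -2.7 kcal/mol and -1.6 kcal/mol: this step lies inside that span. To estimate the barrier at B3LYP-D3(BJ)/def2-TZVP of a next step computed alike, take its barrier at B3LYP-D3(BJ)/def2-SVP, add the median of the class and keep 0.6 kcal/mol as allowance; eight of ten or more of the counted steps lay inside. Left as it stands, this step's 25.3 kcal/mol at B3LYP-D3(BJ)/def2-SVP lies 2.1 kcal/mol from its barrier at B3LYP-D3(BJ)/def2-TZVP; the sum comes to 23.1 kcal/mol with the median, 0.1 kcal/mol away: within the allowance. This step does not belong to the 141 steps counted.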